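`CC[N+:7](=[CH2:6])[O-:8].N#C/[CH:9]=[CH:3]/C#N`

The ring of atoms in which the bonds change has five members, C6, N7, O8, C3 and C9, and the step that assembles it is drawn as `CC[N+:7](=[CH2:6])[O-:8].N#C/[CH:9]=[CH:3]/C#N>>CC[N:7]1[CH2:6][C@H:9](C#N)[C@@H:3](C#N)[O:8]1`. The step drawn here, read from left to right, is a 1,3-dipolar cycloaddition of a nitrone to an alkene. The nitrone `CC[N+:7](=[CH2:6])[O-:8]` carries an ethyl group on N7. This nitrogen bears a formal positive charge, is joined by a double bond to the methylene carbon C6 and by a single bond to O8, and O8 bears a formal negative charge. The alkene `N#C/[CH:9]=[CH:3]/C#N` has its double bond between C9 and C3, and each of these two carbons holds one cyano group.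

Two bonds form. C6-C9 joins the methylene carbon of the nitrone to one alkene carbon, and O8-C3 joins the oxygen to the other. In the same step, C6-N7 drops to a single bond and C9-C3 drops to a single bond. The product `CC[N:7]1[CH2:6][C@H:9](C#N)[C@@H:3](C#N)[O:8]1` has a ring that runs from N7 to C6, on to C9 and C3, then to O8 and back to N7. The ethyl group stays on N7, a cyano group stays on each of C9 and C3, and the two formal charges are gone.

The level is B3LYP-D3(BJ)/def2-SVP in the gas phase, the energies are given in electronic energy and a barrier is counted from the complex of the two partners, unless something else is named. The bond orders are of Wiberg's kind, in the IAO basis and the charges are IAO charges. Along the path, the atoms to look at are those of the two new bonds, C6 with C9 and O8 with C3. The point at 3% of the stretch of the path in which the bonds change has an electronic energy at B3LYP-D3(BJ)/def2-SVP in the gas phase of 2.2 kcal/mol above the complex of the two partners, with 2.66 Å for C6-C9 (bond order 0.08), 2.41 Å for O8-C3 (0.11). How high is the barrier on the way to the new ring? The calculation gives a barrier that comes to 10.6 kcal/mol above the complex of the two partners, in electronic energy at B3LYP-D3(BJ)/def2-SVP in the gas phase. Beside it stands a barrier that comes to 12.2 kcal/mol above the complex of the two partners, in electronic energy at ωB97M-V/def2-TZVP//B3LYP-D3(BJ)/def2-SVP in the gas phase. Where does the transition state lie? At the transition state the two forming bonds stand, on average, at 43% of their change in bond order; under 40% counts as early and over 60% as late, so it is central; the per cent of the stretch measures something else, the place on the way. Along the path the bonds change in one stage. The atoms to look at next are again C6 with C9 and O8 with C3, the pairs that close the ring. The point at 51% of the stretch of the path in which the bonds change has an electronic energy at B3LYP-D3(BJ)/def2-SVP in the gas phase of 10.6 kcal/mol above the complex of the two partners, with 2.07 Å for C6-C9 (bond order 0.45), 2.03 Å for O8-C3 (0.41). The path goes on beyond the point at 51% of that stretch: the energy there is still 24.5 kcal/mol above the minimum at the product end of the path. Between the two ends, the calculation finds a -13.9 kcal/mol reaction energy between the minima at the two ends of the path, in electronic energy at B3LYP-D3(BJ)/def2-SVP in the gas phase.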